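Two bonds have to be made in `C=C[C:8]#[N+:3][O-:9].COB(OC)[C:4]#[CH:6]>>C=C[c:8]1[n:3][o:9][cH:6][c:4]1B(OC)OC`: C8-C4 and O9-C6. Nothing is drawn as breaking outright, yet other bonds are touched as well, among them N3-O9, C8-N3 and C4-C6.

Take the partners one at a time. In `C=C[C:8]#[N+:3][O-:9]`, C8 carries the vinyl group and is joined by a triple bond to N3, and N3 bears O9. N3 has the formal plus charge and O9 the formal minus charge. In `COB(OC)[C:4]#[CH:6]`, C4 carries the boron with its two methoxy groups and is joined by a triple bond to C6, which bears the one hydrogen of the alkyne end. C8 and O9 are the two ends of the chain C8, N3, O9, and C4 and C6 are the two ends of the alkyne. Each end of the chain ties to one end of the alkyne, so the boron group ends up next to the carbon with the vinyl group, and the carbon with the hydrogen ends up next to the oxygen.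

The product `C=C[c:8]1[n:3][o:9][cH:6][c:4]1B(OC)OC` holds a five-membered ring. Walking round it from the carbon with the vinyl group, the atoms run C8, N3, O9, C6, C4, and back to C8. As drawn in that ring, C8-N3 and C4-C6 are no longer triple bonds.

As drawn, from left to right, this step is a 1,3-dipolar cycloaddition of a nitrile oxide to an alkyne.

The rest is a matter of energy and of how far the bonds have moved. What follows is electronic energy at B3LYP-D3(BJ)/def2-SVP in the gas phase, with each barrier counted from the complex of the two partners, wherever nothing else is named. Charges are IAO charges and bond orders are Wiberg bond orders in the IAO basis. Along the path the bonds change in one stage.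

Where along the path does the transition state lie? The transition state lies at 28% of the stretch of the path in which the bonds change.

What do C8-C4 and O9-C6 look like at that saddle point, and how much energy does it take to reach it? 28% into the stretch of the path in which the bonds change, the electronic energy at B3LYP-D3(BJ)/def2-SVP in the gas phase stands at 16.6 kcal/mol above the complex of the two partners; C8-C4 is 2.26 Å long (bond order 0.25), O9-C6 is 2.22 Å long (0.24). That climb comes out as a barrier of 16.6 kcal/mol in electronic energy above the complex of the two partners at B3LYP-D3(BJ)/def2-SVP in the gas phase. Beside it stands a barrier of 18.8 kcal/mol in electronic energy above the complex of the two partners at ωB97M-V/def2-TZVP//B3LYP-D3(BJ)/def2-SVP in the gas phase.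

How far have the forming bonds moved at the saddle point? The two forming bonds have made 21% of their change in bond order at the transition state, on average: by that measure (under 40% early, over 60% late) it is early; where it lies on the way, in per cent of the stretch, is another measure.

How do C8-C4 and O9-C6 stand at the tail of that stretch? 99% into the stretch of the path in which the bonds change, the electronic energy at B3LYP-D3(BJ)/def2-SVP in the gas phase stands at 56.9 kcal/mol below the complex of the two partners; C8-C4 is 1.51 Å long (bond order 1.13), O9-C6 is 1.43 Å long (1.09). At 99% of that stretch the path is not yet at its end: the energy there lies 11.9 kcal/mol above the minimum at the product end of the path. The whole path carries a -68.8 kcal/mol reaction energy in electronic energy between the minima at the two ends of the path at B3LYP-D3(BJ)/def2-SVP in the gas phase.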